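`C[O:6]/[C:1](C)=[C:3](/O)[C:2]#N`

Look at the ring in which the bonds change: at the saddle point the reacting atoms O6, C1, C3 and C2 close a ring of four atoms. You can read the whole step off that ring. Start from `C[O:6]/[C:1](C)=[C:3](/O)[C:2]#N`. The methoxy oxygen O6 sits on C1, the cyano carbon C2 sits on C3, and C1 and C3 are joined by the double bond. What has to happen to reach `C[O:6][C:2]#N` and `C[C:1]#[C:3]O`? The bond O6-C2 forms. The bond C1-O6 breaks, and the bond C3-C2 breaks as well. That leaves C1 and C3 holding on to each other alone, and C1-C3, drawn double in the reactant, is drawn triple in the alkynol. So the methoxy group hands itself across to the cyano carbon, and one molecule comes apart into two.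

Now the question you really care about: how high is the climb to that saddle point? And how far does the answer depend on the level you ask? Before any energy, fix the convention: the level is B3LYP-D3(BJ)/def2-SVP in the gas phase and the energies are given in electronic energy, unless something else is named; a barrier is counted from the minimum at the reactant end of the path.

The saddle point and the minima on both sides were optimised once, and every other level is a single point on those structures. For the geometry's own level the calculation gives an 81.1 kcal/mol barrier in electronic energy above the minimum at the reactant end of the path at B3LYP-D3(BJ)/def2-SVP in the gas phase. Where do the two fragments end up? Here the calculation gives a 42.8 kcal/mol reaction energy in electronic energy between the minima at the two ends of the path at B3LYP-D3(BJ)/def2-SVP in the gas phase.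

Take away the dispersion term next. The calculation then gives an 81.2 kcal/mol barrier in electronic energy above the minimum at the reactant end of the path at B3LYP/def2-SVP//B3LYP-D3(BJ)/def2-SVP in the gas phase, along with a 41.8 kcal/mol reaction energy in electronic energy between the minima at the two ends of the path at B3LYP/def2-SVP//B3LYP-D3(BJ)/def2-SVP in the gas phase. What is the dispersion term worth here? According to the calculation, at B3LYP-D3(BJ)/def2-SVP, in electronic energy, the D3(BJ) dispersion term moves the barrier, counted from the minimum at the reactant end of the path, by 0.1 kcal/mol, which counts as about the same.

Then change both the functional and the basis set. The calculation gives an 89.2 kcal/mol barrier in electronic energy above the minimum at the reactant end of the path at M06-2X/def2-TZVP//B3LYP-D3(BJ)/def2-SVP in the gas phase. For the two ends of the path it gives a 40.5 kcal/mol reaction energy in electronic energy between the minima at the two ends of the path at M06-2X/def2-TZVP//B3LYP-D3(BJ)/def2-SVP in the gas phase. And the shift in the barrier against the geometry's own level? By the calculation, going from B3LYP-D3(BJ)/def2-SVP to M06-2X/def2-TZVP//B3LYP-D3(BJ)/def2-SVP, in electronic energy in the gas phase, raises the barrier, counted from the minimum at the reactant end of the path, by 8.1 kcal/mol.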